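Looking at `O=C1N(Cc2cccc(F)c2)C(=O)[c:2]2[c:5]1c(O)[cH:1][c:4]([O:9][CH2:11][CH:6]=[CH2:8])[cH:12]2>>O=C1N(Cc2cccc(F)c2)C(=O)[C:2]2=[C:5]1C(O)=[CH:1][C:4](=[O:9])[C@H:12]2[CH2:8][CH:6]=[CH2:11]`, how hard is this step, and what do its changing bonds look like at the saddle point?

Seeing only the structures, the forecaster thought the main cost would be the lost stabilisation of the benzene ring. Let us take this slowly, and look at the drawing with that cost in mind. In the reactant, O9 is bonded to C4 of the benzene ring and carries the allyl chain through C11, and C12 is the ring carbon next to C4. The far end of that chain is C8, doubly bonded to C6. Between the two drawings, C8-C12 forms and C11-O9 breaks. O9-C4 rises to a double bond, C6-C11 becomes a double bond, and C8-C6 becomes single. In the product, C12 is a saturated ring carbon that bears the chain through C8.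

As drawn, the step is the Claisen rearrangement of an allyl aryl ether.

Now back to the costs. The forecaster reasoned that the new carbonyl at C4 and O9 would repay the loss of the ring only in part. It thought the fused imide would make C12 a poorer nucleophile, but it expected the imide to stabilise the developing dienone through the double bond between C2 and C5. The forecaster expected these effects largely to cancel. The forecaster judged the ring hydroxyl group too remote from the reacting atoms to have much direct effect. From those costs and offsets the forecaster inferred a value for the barrier.

At the saddle point, both partial bonds should be long. The forecaster argued that the carbon-oxygen bond should be strongly stretched. It reasoned that C8-C12 should be the longer of the two, because attack at a ring carbon would be opposed by the stabilisation of the ring.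

Now let us turn to the calculation.

Behind both geometries and energies stands OrbMol v2, which is a neural network potential. Gas-phase electronic energy is meant, counted from the minimum at the start of the path, unless noted.

The step costs a barrier of 39.9 kcal/mol. The blind guess of 36.0 kcal/mol for the barrier was 3.9 kcal/mol too low. The reaction as a whole comes with an 11.2 kcal/mol reaction energy, between the minima at either end. The barrier belongs to a single starting conformer.

Next you asked about the bonds, so let us look at that one picture of the saddle point. Wiberg bond orders come from GFN2-xTB. Around C4 the computed structure shows a bond order of 1.15 for C4-C12 at the transition state and a bond order of 1.22 for C4-C1, with a bond order of 1.45 for O9-C4 beside them. Elsewhere in the ring stand a bond order of 1.28 for C2-C12 and a bond order of 1.44 for C5-C2. The allyl chain has a bond order of 1.48 for C6-C11 and a bond order of 1.45 for C8-C6. The two bonds that form and break show a bond order of 0.35 for C8-C12 and a bond order of 0.31 for C11-O9.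

Lengths are the last thing to look at. The carbon-oxygen bond shows C11-O9 measuring 1.43 Å at the reactant end of the path and a C11-O9 distance of 2.08 Å at the saddle point. The forecast of 2.15 Å for C11-O9 ended up 0.07 Å too long. The new carbon-carbon bond measures a C8-C12 distance of 2.15 Å in the transition state and a C8-C12 distance of 1.56 Å at the end of the path. The blind forecast of 2.35 Å for C8-C12 at the transition state proved 0.20 Å too long. The potential mimics ωB97M-V in def2-TZVPD. The energy of the saddle point was lowered by three tenths of a kcal/mol, to agree with DFT on related steps.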